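`C/[N+:3]([O-:5])=[CH:1]/C#N.CN(C)[C:6]#[N:8]`

The carbon end of the nitrone, C1, carries a hydrogen and a cyano group; its nitrogen, N3, carries a methyl group and O5; and the nitrile carbon, C6, carries a dimethylamino group: `C/[N+:3]([O-:5])=[CH:1]/C#N.CN(C)[C:6]#[N:8]>>CN(C)[C:6]1=[N:8][C@@H:1](C#N)[N:3](C)[O:5]1`. The step drawn here, read from left to right, is a 1,3-dipolar cycloaddition of a nitrone to a nitrile. The left side holds two overall neutral molecules. The nitrone is drawn with a positive formal charge on N3, a negative formal charge on O5 and a double bond between C1 and N3. The nitrile has a triple bond between C6 and N8. The right side holds one molecule, a five-membered ring of C1, N3, O5, C6 and N8 with no formal charges. Two bonds form: C1-N8 joins the nitrone carbon to the nitrile nitrogen, and O5-C6 joins the nitrone oxygen to the nitrile carbon. C1-N3 drops to a single bond, and N8-C6 drops to a double bond; neither breaks. In the product, C1 bears four different groups, namely hydrogen, cyano, N3 and N8, and is drawn as a stereocentre. N3 has three single bonds, to C1, O5 and the methyl carbon. The energies are electronic, in the gas phase; only the level of the energy changes: the geometries are those of B3LYP-D3(BJ)/def2-SVP; each reaction energy is taken between the separate, relaxed molecules of the two sides. This step's reaction energy is -33.9 kcal/mol at M06-2X/def2-TZVP and -36.1 kcal/mol at ωB97M-V/def2-TZVP: the reaction energy shifts by -2.2 kcal/mol. Among the 67 steps counted for this class, the median shift is -1.9 kcal/mol, with eight of ten between -2.5 kcal/mol and -1.3 kcal/mol; among those counted, this step lies inside that span. Given a further step of the class, take 1.9 kcal/mol off its reaction energy at M06-2X/def2-TZVP to estimate the one at ωB97M-V/def2-TZVP; the margin is 0.6 kcal/mol, as far as that span reaches from the median; the margin is on the shift between the two levels alone, not on how accurate either level is. Worked on this step, -33.9 kcal/mol less 1.9 kcal/mol makes -35.8 kcal/mol; at ωB97M-V/def2-TZVP the calculation gives -36.1 kcal/mol, 0.3 kcal/mol away, inside the margin.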